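Given `CO[B:9](OC)[CH2:2][CH:7]=[CH2:5].[CH2:3]=[O:4]>>CO[B:9](OC)[O:4][CH2:3][CH2:5][CH:7]=[CH2:2]`, which bonds have to be made and broken, and between which labelled atoms? The step drawn here, read from left to right, is an allylboration of an aldehyde.

Two bonds have to be made, C5-C3 and B9-O4, and one has to be broken, C2-B9. The molecule on the left is an allyl chain on boron: B9 carries two methoxy groups and, as its third substituent, the methylene carbon C2. C2 is joined to C7, a carbon with one hydrogen, and C7 is joined by a double bond to C5, the terminal methylene of the chain. The second molecule is formaldehyde: C3 bears two hydrogens and a double bond to O4, and no other group stands on the carbonyl carbon.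

The new bond C5-C3 links the terminal methylene of the chain to the carbonyl carbon. The new bond B9-O4 links boron to the carbonyl oxygen. C2-B9 breaks, and the chain leaves boron at the carbon that held it. Three further bonds change order: C5-C7 drops to a single bond, C7-C2 rises to a double bond, and O4-C3 drops to a single bond. No hydrogen changes its atom, and the two methoxy groups stay on B9. At the saddle point the reacting atoms B9, C2, C7, C5, C3 and O4 form a ring of six atoms, in a chair shape. In the product, boron is bound to three oxygens, O4 and those of the two methoxy groups, and the carbon chain ends in the methylene C2, with C5 and C3 as methylene carbons between C7 and O4.

Both barriers are electronic energies in the gas phase, counted from the complex of the two partners, on geometries from B3LYP-D3(BJ)/def2-SVP. The barriers here count from the complex to which the two molecules first bind: at B3LYP-D3(BJ)/def2-SVP it lies 8.8 kcal/mol below them, and from them the barrier would read -2.3 kcal/mol, a negative number. One caution: in a basis of this size each partner borrows the other's basis functions once the two are close, which lowers the complex and the transition state by a few kcal/mol against the separated molecules (basis-set superposition). Between B3LYP-D3(BJ)/def2-SVP and ωB97M-V/def2-TZVP this step's barrier moves by +2.3 kcal/mol: from 6.5 kcal/mol to 8.8 kcal/mol. The class's own record, 112 steps computed alike: a median move of +3.5 kcal/mol, eight of ten from +2.6 kcal/mol to +4.8 kcal/mol: this step lies under the lower end of that span. A next step of this class computed alike: its barrier at B3LYP-D3(BJ)/def2-SVP plus the class's median, give or take 1.3 kcal/mol, is what to expect at ωB97M-V/def2-TZVP: it held in eight of ten or more of these steps. For this step too the sum came within the allowance: 10.0 kcal/mol, 1.2 kcal/mol from its barrier at ωB97M-V/def2-TZVP; the allowance is the longer of the span's two sides, so a step beyond the span's nearer end can still lie within the allowance; taken as it is, the barrier at B3LYP-D3(BJ)/def2-SVP misses that at ωB97M-V/def2-TZVP by 2.3 kcal/mol; this step is itself among the 112 steps counted.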